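Bonds to make and break, read off `CC(=O)O[c:4]1nc[cH:1][n:2][n:5]1.c1cc(C[C:6]#[CH:7])co1>>CC(=O)O[c:4]1nc[cH:1][cH:7][c:6]1Cc1ccoc1.[N:2]#[N:5]`: C4-C6 and C1-C7 are made, C4-N5 and N2-C1 are broken.

The step drawn here, read from left to right, is a Diels-Alder reaction of a triazine or pyridazine with an alkyne in which dinitrogen leaves in the same kinetic step. From the saddle point the path followed at this level leads down to the aromatic ring and dinitrogen and passes the bicyclic adduct's geometry without stopping at a minimum.

Notes on the drawing. The triazine `CC(=O)O[c:4]1nc[cH:1][n:2][n:5]1` is a six-membered ring of three carbons and three nitrogens; in ring order: C4, an unlabelled nitrogen, an unlabelled carbon bearing hydrogen, C1, N2, N5, and back to C4. C4 carries an acetyloxy group through its oxygen and stands between N5 and the unlabelled nitrogen. C1 carries a hydrogen and is bonded to N2 and the unlabelled carbon. C4 and C1 are three ring bonds apart along either path round the ring, and N5 and N2 are the two adjacent nitrogens on one of those paths. The alkyne `[CH:7]#[C:6]Cc1ccoc1` is terminal: C7 carries a hydrogen, and C6 carries a methylene group that links it to a furan ring, at a ring carbon one atom removed from the ring oxygen.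

New in `CC(=O)O[c:4]1nc[cH:1][cH:7][c:6]1Cc1ccoc1` is a six-membered pyridine ring, with C6 and C7 standing where N5 and N2 stood. C4 now bears the acetyloxy oxygen, the ring nitrogen and C6; C6 bears the methylene group, C4 and C7; C7 bears hydrogen, C6 and C1; C1 bears hydrogen, C7 and the unlabelled carbon. N5 and N2 leave as `N#N`, joined by a triple bond.

On geometries from B3LYP-D3(BJ)/def2-SVP throughout: electronic energies in the gas phase, with barriers from the separated molecules. This step's barrier reads 20.3 kcal/mol at B3LYP-D3(BJ)/def2-SVP and 26.8 kcal/mol at ωB97M-V/def2-TZVP, a move by +6.5 kcal/mol. The median move among 296 steps of its class computed alike is +4.1 kcal/mol; eight of ten are found in the span from +3.0 kcal/mol to +6.4 kcal/mol: this step lies over the upper end of that span. Take what B3LYP-D3(BJ)/def2-SVP gives for the barrier of a next step computed alike, add the class's median, and the result estimates the ωB97M-V/def2-TZVP barrier within an allowance of 2.3 kcal/mol: in the class itself that held for eight of ten or more of the steps. With nothing added this step's barriers at B3LYP-D3(BJ)/def2-SVP and at ωB97M-V/def2-TZVP lie 6.5 kcal/mol apart; once the median is added the distance is 2.4 kcal/mol (the sum: 24.4 kcal/mol): outside the allowance. This step belongs to the 296 steps counted.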